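`c1cc[c:3]2[c:2](c1)[C@H:9](c1ncco1)[CH2:1]2`

Which bonds have to be made and broken among C1, C2, C3 and C9? Write the step down and read it with me: `c1cc[c:3]2[c:2](c1)[C@H:9](c1ncco1)[CH2:1]2>>c1cc[c:3](=[CH2:1])/[c:2](=[CH:9]/c2ncco2)c1`. As drawn, from left to right, this step is an electrocyclic ring opening of a cyclobutene.

Start with what you can read off the left-hand side. The reactant holds a four-membered ring fused to a benzene ring. The atoms of the four-membered ring are C1, C2, C3 and C9. C2 and C3 are the two carbons shared by both rings, C1 is a methylene carbon, and C9 is a carbon with one hydrogen.

So what breaks? C1-C9 breaks; it is the bond between the two carbons of that ring outside the benzene ring. And what is made? You look for a link between two atoms that were apart, and you find none: each pair of labelled atoms bonded on the right is bonded on the left as well. What you have is a change of bond order. C1-C3 rises to a double bond. C2-C9 rises to a double bond. C2-C3 drops to a single bond.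

Now look at the right-hand side. The four-membered ring is gone. The product keeps a six-membered carbon ring, and that ring carries two exocyclic double bonds on neighbouring ring atoms. These are C1-C3 and C2-C9.

What does this step bear at the reacting atoms? C9 carries an oxazole ring, joined through the carbon that stands between the nitrogen and the oxygen of that ring. The substituent therefore stands directly on one end of the breaking bond. C1, at the other end, carries two hydrogens and no other group, and it ends up as a methylene end. C2 and C3 bear no substituent of their own, and the four remaining carbons of the six-membered ring each carry one hydrogen. On the left, C9 is a stereocentre, drawn with one configuration. On the right, C2-C9 is drawn with a defined double-bond geometry. The oxazole ring keeps all its own bonds from left to right.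

A bond's progress is the share made of its change in Wiberg bond order from end to end of the path; the energies, electronic, in the gas phase, at B3LYP-D3(BJ)/def2-SVP, count from the minimum at the reactant end of the path. The step has a barrier of 32.7 kcal/mol and a reaction energy of +8.2 kcal/mol. At the saddle point C1-C9 measures 2.28 Å (bond order 0.53). The 210 steps of its class, computed alike, have a median of 45% for how far the breaking bond has come at the saddle point, and eight of ten lie between 41% and 49%; here it is 51%: this step lies over the upper end of that span. Of these steps the half with a reaction energy of -9.5 kcal/mol or under has its saddle points at a median of 46%, the other half at 43%: 3 points apart, the more downhill half the further along, but step by step no tie bears it out (a correlation of +0.08 between reaction energy and progress): in this class the two halves do not part clearly; this step is of the less downhill half. Its class beside two others computed alike, in the order of their median reaction energies; each gives that median and the median of how far the bonds have come at the saddle points: 405 steps of the kind a 1,3-dipolar cycloaddition of a sulfine (a thiocarbonyl oxide) to an alkyne: -57.5 kcal/mol, 30%; 53 steps of the kind a [2+2] cycloaddition of a ketene with an alkene to a cyclobutanone: -28.4 kcal/mol, 41%; this step's own class, 210 steps: -9.5 kcal/mol, 45%. Eight of ten or more of the steps of this step's class keep within 4 points of its median; allow for as much on a next step of the class. At the more reliable ωB97M-V/def2-TZVP the median reaction energy for the 1,3-dipolar cycloaddition of a sulfine to an alkyne would be about -50 kcal/mol in place of -57.5 kcal/mol.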